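`CC(=O)N[CH:5]=[CH2:2].Fc1c(F)c(F)c([C:7](=[O:1])[O:3][OH:6])c(F)c1F`

What does swapping the acetamido group on C5 for a carbamoyl group do to the oxygen transfer from this peracid?

Start with the drawing, and take the acetamido member as it stands: `CC(=O)N[CH:5]=[CH2:2].Fc1c(F)c(F)c([C:7](=[O:1])[O:3][OH:6])c(F)c1F>>CC(=O)N[C@H:5]1[CH2:2][O:6]1.Fc1c(F)c(F)c([C:7]([OH:1])=[O:3])c(F)c1F`. C5 carries the nitrogen of the acetamido group, C2 is a bare methylene end, and the two are joined by the double bond. In the peracid, C7 sits on a fluorinated benzene ring and carries O1 as its carbonyl oxygen; O3 links C7 to O6, and O6 bears H6. The other alkene is `[CH2:2]=[CH:5]C(N)=O`, where C5 carries the carbonyl carbon of the carbamoyl group, and the peracid is the same one. The varied group therefore sits directly on an atom that takes a new bond to O6.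

Now read off what must happen. C2-O6 and C5-O6 form, closing the ring of the product. H6-O1 forms, while O6-H6 and O6-O3 break. C2-C5 drops to a single bond, O3-C7 rises to a double bond, and C7-O1 drops to a single bond.

From the structures alone, a forecaster reasoned as follows. The forecaster thought the electrophilic fluorinated peracid would respond to the electron density of the double bond. It reasoned that the nitrogen lone pair of the acetamido group would feed density into that bond. It reasoned that the carbonyl of the carbamoyl group would draw density away. The forecaster concluded that the acetamido member would have the lower barrier, and it guessed a definite size for the gap.

Now the energies: the level is ωB97M-V/def2-TZVP//B3LYP-D3(BJ)/def2-SVP in the gas phase and the energies are given in electronic energy, unless something else is named; a barrier is counted from the separated molecules. The blind forecast that the acetamido member would have the lower barrier holds: the barrier in electronic energy above the separated molecules at ωB97M-V/def2-TZVP//B3LYP-D3(BJ)/def2-SVP in the gas phase for the carbamoyl member, 23.0 kcal/mol, is higher than that for the acetamido member, 18.0 kcal/mol. On the size of the gap, the blind forecast of 6.0 kcal/mol for the gap by which the acetamido member would lie below the other, both barriers taken in electronic energy above the separated molecules at ωB97M-V/def2-TZVP//B3LYP-D3(BJ)/def2-SVP in the gas phase, came out 1.0 kcal/mol too large, which counts as a hit. In the calculation, the barrier in electronic energy above the separated molecules at ωB97M-V/def2-TZVP//B3LYP-D3(BJ)/def2-SVP in the gas phase of the acetamido member lies 5.0 kcal/mol below that of the carbamoyl member.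

Next come the transition states, bond by bond. The change stands on C5. The bond to ask about next is C5-O6. C5-O6 at the transition state of the acetamido member, 2.39 Å, is longer than that bond at the transition state of the carbamoyl member, 2.20 Å. At the methylene end, C2-O6 at the transition state of the carbamoyl member, 1.98 Å, is shorter than that bond at the transition state of the acetamido member, 2.03 Å. To compare how far bonds have come, we need a measure: the bond orders are of Wiberg's kind, in the IAO basis, at B3LYP-D3(BJ)/def2-SVP. Within the acetamido member, at the transition state of the acetamido member, C5-O6 is less advanced than C2-O6.

Now turn to the peroxide link, where the optimised structures have O6-O3 at 1.80 Å at the transition state of the acetamido member and O6-O3 at 1.83 Å at the transition state of the carbamoyl member. At the transition state of the acetamido member, O6-O3 is further along than H6-O1, and O6-O3 is further along than H6-O1 at the transition state of the carbamoyl member. The hydrogen still has to be placed, and its old bond comes first in our list of two. O6-H6 at the transition state of the carbamoyl member, 1.01 Å, and that bond at the transition state of the acetamido member, 1.00 Å, are about the same.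

How evenly do the bonds change? The synchronicity at the transition state of the carbamoyl member, 0.70, is larger than that at the transition state of the acetamido member, 0.56. And how much of the change is done? The several forming and breaking bonds have made 22% of their change in bond order on average at the transition state of the acetamido member, and the several forming and breaking bonds have made 27% of their change in bond order on average at the transition state of the carbamoyl member. The transition state is early in both members.

Then look at where the step ends. As computed, the reaction energy in electronic energy between the separate, relaxed molecules of the two sides at ωB97M-V/def2-TZVP//B3LYP-D3(BJ)/def2-SVP in the gas phase for the carbamoyl member, -51.5 kcal/mol, is lower than that for the acetamido member, -48.5 kcal/mol.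

One distance remains, the new bond from H6 to the carbonyl oxygen. H6-O1 at the transition state of the acetamido member, 1.74 Å, is longer than that bond at the transition state of the carbamoyl member, 1.64 Å. At the transition state of the carbamoyl member, H6-O1 and O6-H6 are about equally far along.

And the H6-O1 distance at the transition state: how does it go with the barrier here?

In this pair the lower barrier in electronic energy above the separated molecules at ωB97M-V/def2-TZVP//B3LYP-D3(BJ)/def2-SVP in the gas phase goes with the longer H6-O1 distance at the transition state.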